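Question: for the step below, what barrier and what reaction energy does each of four levels of theory give on the same optimised structures?

The ring of atoms in which the bonds change belongs to the step `F/[CH:3]=[CH:1]/[CH:4]=[CH2:6].CC[C:7](C=O)=[CH2:5]>>CC[C@@:7]1(C=O)[CH2:6][CH:4]=[CH:1][C@@H:3](F)[CH2:5]1`: at the saddle point the reacting atoms C3, C1, C4, C6, C7 and C5 form a ring of six atoms. As drawn, from left to right, this step is a Diels-Alder reaction.

Reading the structures, two bonds form, C6-C7 and C3-C5, and they close the six-membered ring of the product. That ring carries the fluorine on C3, and the ethyl and formyl groups on C7. C4-C1 rises to a double bond, while C6-C4, C1-C3 and C7-C5 each drop to a single bond. The transition state is exo, with formyl as the reference group, and s-cis.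

The saddle point and the minima on both sides were optimised at B3LYP-D3(BJ)/def2-SVP. Each of the other levels is a single-point energy on those structures. How high is the barrier at the level of the optimisation, and what reaction energy goes with it? What do the three remaining levels give for these two quantities?

Unless something else is named, an energy here is an electronic energy at B3LYP-D3(BJ)/def2-SVP in the gas phase and a barrier is counted from the separated molecules. For the saddle point, the calculation arrives at a barrier of 12.9 kcal/mol at B3LYP-D3(BJ)/def2-SVP in the gas phase, in electronic energy, above the separated molecules. Between the two reactants and the product stands a -41.3 kcal/mol reaction energy at B3LYP-D3(BJ)/def2-SVP in the gas phase, in electronic energy, between the separate, relaxed molecules of the two sides.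

What does B3LYP/6-31G(d) give on these structures? Its single point yields a barrier of 21.7 kcal/mol at B3LYP/6-31G(d)//B3LYP-D3(BJ)/def2-SVP in the gas phase, in electronic energy, above the separated molecules. Put beside the level of the optimisation, with B3LYP-D3(BJ)/def2-SVP as the reference, B3LYP/6-31G(d)//B3LYP-D3(BJ)/def2-SVP gives a barrier, counted from the separated molecules, that is 8.8 kcal/mol higher, in electronic energy in the gas phase. For the step from reactants to product, the same single point comes to a -32.3 kcal/mol reaction energy at B3LYP/6-31G(d)//B3LYP-D3(BJ)/def2-SVP in the gas phase, in electronic energy, between the separate, relaxed molecules of the two sides.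

What does M06-2X/def2-TZVP give on these structures? Its single point brings a barrier of 18.9 kcal/mol at M06-2X/def2-TZVP//B3LYP-D3(BJ)/def2-SVP in the gas phase, in electronic energy, above the separated molecules. Measured against the reference, with B3LYP-D3(BJ)/def2-SVP as the reference, M06-2X/def2-TZVP//B3LYP-D3(BJ)/def2-SVP gives a barrier, counted from the separated molecules, that is 6.0 kcal/mol higher, in electronic energy in the gas phase. The step as a whole appears here as a -41.7 kcal/mol reaction energy at M06-2X/def2-TZVP//B3LYP-D3(BJ)/def2-SVP in the gas phase, in electronic energy, between the separate, relaxed molecules of the two sides.

And the last of the four? For the saddle point, the calculation now has a barrier of 14.1 kcal/mol at PBE0-D3(BJ)/def2-TZVP//B3LYP-D3(BJ)/def2-SVP in the gas phase, in electronic energy, above the separated molecules. Across the step it comes to a -45.1 kcal/mol reaction energy at PBE0-D3(BJ)/def2-TZVP//B3LYP-D3(BJ)/def2-SVP in the gas phase, in electronic energy, between the separate, relaxed molecules of the two sides. Set against the reference, with B3LYP-D3(BJ)/def2-SVP as the reference, PBE0-D3(BJ)/def2-TZVP//B3LYP-D3(BJ)/def2-SVP gives a barrier, counted from the separated molecules, that is 1.2 kcal/mol higher, in electronic energy in the gas phase.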